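Two bonds have to be made in `O=[N+]([O-])[C:1](/[CH:3]=[CH:9]/CCCC[CH:7]=[CH2:8])=[CH2:6]>>O=[N+]([O-])[C:1]1=[CH:3][C@H:9]2CCCC[C@H:7]2[CH2:8][CH2:6]1`: C9-C7 and C6-C8. As drawn, from left to right, this step is an intramolecular Diels-Alder reaction. No carbon-carbon link has to be cut outright. Instead, C1-C6, C9-C3 and C7-C8 each drop to a single bond, and C3-C1 rises to a double bond. In the reactant, C1 carries the nitro group and is joined to the methylene end C6. A chain of four methylene groups links C9 to C7, and C8 is the methylene end of the other alkene. In the product, two six-membered rings share C9-C7, and the nitro group remains on C1.

The saddle point and the minima on both sides were optimised at B3LYP-D3(BJ)/def2-SVP in the gas phase, and every other level is a single point on those geometries. At the saddle point the two rings meet at a reacting carbon-carbon bond. The two atoms on its carbons that lie in neither ring stand on the same side of that bond, so the ring fusion is cis. How far does each of the other levels shift the barrier to this saddle point, and in which direction? What number does each level give for the barrier itself? And what does each give for the reaction energy?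

What follows is electronic energy at B3LYP-D3(BJ)/def2-SVP in the gas phase, with each barrier counted from the reactant at its lowest located minimum, wherever nothing else is named. The first shift to ask about keeps the basis set and exchanges the functional: going from B3LYP-D3(BJ)/def2-SVP to PBE0-D3(BJ)/def2-SVP//B3LYP-D3(BJ)/def2-SVP, in electronic energy in the gas phase, lowers the barrier, counted from the reactant at its lowest located minimum, by 1.6 kcal/mol. The second exchanges functional and basis set alike: going from B3LYP-D3(BJ)/def2-SVP to ωB97M-V/def2-TZVP//B3LYP-D3(BJ)/def2-SVP, in electronic energy in the gas phase, raises the barrier, counted from the reactant at its lowest located minimum, by 6.1 kcal/mol.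

Now the barriers themselves, in the same order, beginning with the level of the geometries. The calculation gives a barrier of 12.1 kcal/mol in electronic energy above the reactant at its lowest located minimum at B3LYP-D3(BJ)/def2-SVP in the gas phase. Next comes a barrier of 10.5 kcal/mol in electronic energy above the reactant at its lowest located minimum at PBE0-D3(BJ)/def2-SVP//B3LYP-D3(BJ)/def2-SVP in the gas phase. Then comes a barrier of 18.2 kcal/mol in electronic energy above the reactant at its lowest located minimum at ωB97M-V/def2-TZVP//B3LYP-D3(BJ)/def2-SVP in the gas phase.

The two ends of the path have their own numbers, taken in the same order of levels. Between the open-chain reactant and the two-ring product, the step has a reaction energy that comes to -48.4 kcal/mol in electronic energy between the reactant and the product, each at its lowest located minimum at B3LYP-D3(BJ)/def2-SVP in the gas phase. Beside it stands a reaction energy that comes to -58.8 kcal/mol in electronic energy between the reactant and the product, each at its lowest located minimum at PBE0-D3(BJ)/def2-SVP//B3LYP-D3(BJ)/def2-SVP in the gas phase. The third entry is a reaction energy that comes to -49.8 kcal/mol in electronic energy between the reactant and the product, each at its lowest located minimum at ωB97M-V/def2-TZVP//B3LYP-D3(BJ)/def2-SVP in the gas phase.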